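Across the step `[CuH:1]<-1<-2(<-[CH:2](Cn3/c(scc3-c3ccc(cc3)N)=N/N=C/C=C/c3ccco3)=[CH2:3]2)<-[P](C)(CC[P]1(C)C)C>>[Cu:1]<-1([CH2:3][CH2:2]Cn2c(-c3ccc(N)cc3)cs\c2=N/N=C/C=C/c2ccco2)<-[P](C)(CC[P]1(C)C)C`, both phosphorus atoms of the chelate stay on Cu1, and the side chain on C2 stays whole: a methylene leads to a ring of sulfur and nitrogen, which carries an aminophenyl group and an azine chain ending in an oxygen ring. What happens here is the shift of a hydride from copper to the inner carbon of a bound alkene. At the start Cu1 holds bis(dimethylphosphino)ethane. Cu1 also carries H1 and the terminal alkene C2-C3, held side-on, with C3 as the methylene end and C2 as the carbon that bears the side chain. A neural network potential named OrbMol v2 yielded the geometries and energies; the potential was trained to reproduce ωB97M-V/def2-TZVPD, and a small network, taught at that level on copper hydride insertions that leave copper on the inner carbon and on like steps at other metals, but on none that leave copper on the end carbon, corrected both geometries and energies. By the drawing, C2-H1 forms, and Cu1-H1 and Cu1-C2 break. C3 keeps its bond to Cu1 and ends as the carbon of an alkyl ligand. Which carbon of the alkene takes H1, and what settled that? The drawing fixed the direction of addition, the calculation did not find it, and the direction with Cu1 on C2 is not told here. Was any other part of the molecule put to the test? No other reactive group of the molecule was tested. Which spin state do the calculations use? The complex was taken as a singlet at all three points. Does Cu1 loosen its hold on its two partners by the saddle point? Cu1-H1 runs from 1.58 Å before the step to 1.62 Å at the saddle. Cu1-C2 goes from 2.12 Å before the step to 2.08 Å at the saddle point. How far has H1 travelled onto C2 there, and what happens to the alkene link? C2-H1 is 1.64 Å in the transition structure, and C2-C3 is 1.37 Å before the step and 1.42 Å in the transition structure. Bond lengths at the end are not given, as too few were checked. Counting starts at the starting minimum, in gas-phase electronic energy. The hydrogen shift passes over a 9.4 kcal/mol barrier. The barrier is that of a single initial conformer. Where does the alkyl product land? The second minimum sits 15.9 kcal/mol below the first. The electronic energies contain no zero-point energy, and a hydrogen moves in this step. Only this one step of the cycle was calculated.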